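`C[C:2](=O)[O:9]/[CH:3]=[CH:7]\[CH:1]=[N:6]\c1cc(F)cc(F)c1`

The bond to make is N6-C2 and the bond to break is O9-C2, in the reaction `C[C:2](=O)[O:9]/[CH:3]=[CH:7]\[CH:1]=[N:6]\c1cc(F)cc(F)c1>>C[C:2](=O)[N:6](c1cc(F)cc(F)c1)/[CH:1]=[CH:7]\[CH:3]=[O:9]`. The step drawn here, read from left to right, is a 1,5-shift of an acyl group from oxygen to nitrogen.

The reactant is built on an open chain of five atoms, O9, C3, C7, C1 and N6. O9 is an ester oxygen: it bears the acetyl group through C2 and is joined to C3. C2 carries a methyl group and a doubly bonded oxygen, and these two stay on it in the product. C3 and C7 are linked by a double bond, drawn cis, with O9 and C1 on the same side, and each of these two carbons has one hydrogen. C1 also has one hydrogen and is doubly bonded to N6, which makes this end of the chain an imine. N6 bears a phenyl ring with fluorine on both carbons meta to the nitrogen. The bonds of that ring stay as drawn, and no hydrogen moves.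

As C2 changes partner, the double bonds of the chain change places. C3-O9 rises to a double bond. C7-C3 drops to a single bond. C1-C7 rises to a double bond. N6-C1 drops to a single bond.

In the product, N6 is an amide nitrogen bearing C2, C1 and the fluorinated ring, and C3 is an aldehyde carbon with O9 as its carbonyl oxygen. The new double bond is drawn cis, with N6 and C3 on the same side.

Electronic energies in the gas phase, barriers from the reactant at its lowest located minimum; both levels on geometries from B3LYP-D3(BJ)/def2-SVP. +3.0 kcal/mol: by so much this step's barrier moves from B3LYP-D3(BJ)/def2-SVP, 13.7 kcal/mol, to ωB97M-V/def2-TZVP, 16.7 kcal/mol. Eight of ten of the 96 steps of its class computed alike show a move between +1.2 kcal/mol and +3.1 kcal/mol, with a median of +2.3 kcal/mol: this step lies inside that span. In eight of ten or more of these steps the class's median, added to the barrier at B3LYP-D3(BJ)/def2-SVP, gave the barrier at ωB97M-V/def2-TZVP to within 1.1 kcal/mol: on a next step of the class computed alike allow for that much. For this step too the sum came within the allowance: 16.0 kcal/mol, 0.7 kcal/mol from its barrier at ωB97M-V/def2-TZVP; taken as it is, the barrier at B3LYP-D3(BJ)/def2-SVP misses that at ωB97M-V/def2-TZVP by 3.0 kcal/mol; this step is one of the 96 steps counted.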